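`[c:1]1(nc2nc(cc(n2n1)-c1ccccc1)C)[NH:4][C:6](=[O:3])[c:5]1ccc(c[cH:7]1)OC`

Look first at the amide link C6-N4, the part that moves in this molecule: `[c:1]1(nc2nc(cc(n2n1)-c1ccccc1)C)[NH:4][C:6](=[O:3])[c:5]1ccc(c[cH:7]1)OC`. The motion is a rotation around the carbon-nitrogen bond of an N-aryl amide. On the carbon side of that bond sit O3, the carbonyl oxygen, and C5, a ring carbon of a benzene ring that carries a methoxy group on the far side, opposite C5. On the nitrogen side sit H4 and C1, and C1 belongs to a triazole ring fused to a pyrimidine ring; the pyrimidine ring carries a methyl group and a phenyl group. The fused pair hangs from N4 by the single bond N4-C1, and the benzene ring hangs from C6 by the single bond C5-C6, which puts a further possible axis on each side of the moving bond. Both geometries and energies are those of the neural network potential OrbMol v2.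

The drawing leaves several things open. Which atom stands beside O3 before the turn, and which after it? How far do the torsion angles travel, and where do the atoms stand midway? Does C6-N4 stretch during the turn, and do C5-C6 and C6-O3 change with it? Does N4 stay flat or fold into a pyramid? Do the rings stay still while the amide turns? And how much energy does the whole motion cost?

Take the atoms around the carbonyl first. The side of O3 is held by H4 in the starting form and by C1 in the final form. The torsion angle O3-C6-N4-H4 reads 71° at the top of the barrier, against about 10° in the starting form and about 155° in the final form. The torsion angle O3-C6-N4-C1 reads -59° at the top of the barrier, against about -150° in the starting form and about 0° in the final form. At the top of the barrier H4 and C1 straddle the carbonyl plane and lean toward O3. Now the bonds. In the starting form C6-N4 is 1.39 Å, at the top of the barrier 1.46 Å, in the final form 1.39 Å. C6-C5 is 1.48 Å in the starting form, 1.48 Å at the top of the barrier and 1.49 Å in the final form. C6-O3 is 1.21 Å in the starting form, 1.20 Å at the top of the barrier and 1.21 Å in the final form. At the nitrogen the reading goes by angles. The sum of the three bond angles at N4 reads about 340° at the top of the barrier, against 357° in the starting form and 356° in the final form. Just one of the two ways over the top was calculated. Then the rings. The group joined through C5-C6 turns as well. In the starting form the tilt about C5-C6, counted from flat, is about 30°, at the top of the barrier about 5°, in the final form about 25°. A turn about N4-C1 comes with the motion. The potential mimics ωB97M-V/def2-TZVPD. That leaves the energies, read along the same path. Barriers start from the first minimum, as gas-phase electronic energy. The motion asks for a climb of 8.3 kcal/mol to the saddle point and leaves a barrier of 7.3 kcal/mol for the way back. The path was traced from one initial conformer. The second minimum sits 1.0 kcal/mol above the first.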